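`N#C[C:3]1=[C:6](c2ccccc2Cl)[C@H:4]2O[C@@H:9]1[CH:1]=[CH:8]2`

The bonds that have to break are C4-C8 and C9-C1, in this reaction as drawn: `N#C[C:3]1=[C:6](c2ccccc2Cl)[C@H:4]2O[C@@H:9]1[CH:1]=[CH:8]2>>N#C[c:3]1[c:6](-c2ccccc2Cl)[cH:4]o[cH:9]1.[CH:8]#[CH:1]`. As drawn, from left to right, this step is a retro-Diels-Alder loss of an alkyne from a 7-oxanorbornadiene to a furan.

The left side holds one molecule, a bicycle with two bridgehead carbons, C4 and C9. Each bridgehead carries one hydrogen. Three bridges join them. The shortest is the single oxygen atom, bonded to both C4 and C9. The second is the C1-C8 double bond, with C1 attached to C9 and C8 attached to C4, and one hydrogen on each of these two carbons. The third is the C6-C3 double bond, with C6 attached to C4 and C3 attached to C9. Neither C6 nor C3 carries a hydrogen: C3 bears the cyano group, and C6 bears a phenyl ring with a chlorine on the carbon next to the point of attachment.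

The right side holds two molecules. One is the furan, a five-membered ring of one oxygen and four carbons, with the cyano group and the chlorophenyl ring on neighbouring carbons. The other is acetylene, built from C1 and C8. No two atoms that are apart on the left are joined by a new bond on the right. The remaining changes lie in the bonds between atoms already joined. C6-C3 drops to a single bond. C4-C6 rises to a double bond, and C3-C9 does likewise. C1-C8 rises to a triple bond.

The comparison is of electronic energies in the gas phase; each reaction energy is taken between the separate, relaxed molecules of the two sides; one set of geometries, optimised at B3LYP-D3(BJ)/def2-SVP, serves both levels. For this step the calculation gives a reaction energy of 19.6 kcal/mol at B3LYP-D3(BJ)/def2-SVP and of 14.9 kcal/mol at B3LYP-D3(BJ)/def2-TZVP; that is a shift of -4.7 kcal/mol. In this class, with 242 steps counted, the median shift is -4.5 kcal/mol and eight of ten fall between -6.1 kcal/mol and -3.8 kcal/mol; among those counted, this step lies inside that span. On a further step of the class, the reaction energy at B3LYP-D3(BJ)/def2-TZVP is estimated as the one at B3LYP-D3(BJ)/def2-SVP less 4.5 kcal/mol, usually to within 1.6 kcal/mol, that span's farthest reach from its median; the margin is on the shift between the two levels alone, not on how accurate either level is. Applied to this step, the rule turns 19.6 kcal/mol into 15.1 kcal/mol (less 4.5 kcal/mol); the calculation at B3LYP-D3(BJ)/def2-TZVP has 14.9 kcal/mol, a gap of 0.2 kcal/mol, inside the margin.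

How often such an estimate holds was counted on some computed cases of the class; for further cases it may hold less often.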